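`C#C[C@@:2](C)(O)[C:7]#[N:8]`

A: Look at what sits on C2 in `C#C[C@@:2](C)(O)[C:7]#[N:8]`. It is a quaternary carbon bearing a methyl group, a hydroxyl group, an ethynyl group and the cyano group, which is attached through C7. N8 is the outer end of that cyano group.

B: And the product `C#C[C@@:2](C)(O)[N+:8]#[C-:7]` keeps the other three groups where they are?

A: Yes. Only the cyano unit is turned round. C2-C7 breaks and C2-N8 forms, so the nitrile becomes an isonitrile with a formal positive charge on N8 and a formal negative charge on C7. At the transition state C2, C7 and N8 make a ring of three atoms.

B: What would one guess from the drawing alone?

A: The forecaster pictured C2 sliding along the cyano unit over a single saddle point, and it expected no intermediate. The forecaster reasoned that the carbon end must pivot away so that the nitrogen end could approach, so the breaking bond should move ahead of the forming one. The forecaster thought the isonitrile would be the less stable side, so the saddle point should lie toward the product.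

B: And the height?

A: The forecaster argued that giving up a strong carbon-carbon bond would be costly while the new bond is only partly made. It reasoned that the hydroxyl and ethynyl groups could take up developing positive character at C2, which should trim the barrier somewhat.

B: Then walk the path. State the conventions.

A: For the energies, the level is B3LYP-D3(BJ)/def2-SVP in the gas phase and the energies are given in electronic energy, unless something else is named; a barrier is counted from the minimum at the reactant end of the path. For the bonds, by bond order is meant the Wiberg bond order in the IAO basis.

B: Where does the saddle point sit?

A: The calculation gives that the transition state comes at 42% of the stretch of the path in which the bonds change. On its position: the blind forecast that the transition state would be late does not hold: judged by how far the bond changes have come, the transition state is central.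

B: Show me the ring of three atoms near the middle of the stretch, with both distances to C2.

A: The calculation finds that at 51% of the stretch of the path in which the bonds change the electronic energy at B3LYP-D3(BJ)/def2-SVP in the gas phase is 53.0 kcal/mol above the minimum at the reactant end of the path, with C2-N8 at 2.14 Å (bond order 0.28), C2-C7 at 2.20 Å (0.26).

B: Next I would look at the product end, where N8 should hold C2 and C7 should be free of it.

A: There, at 98% of that stretch the energy is 28.7 kcal/mol, with C2-N8 at 1.53 Å (bond order 0.84), C2-C7 at 2.40 Å (0.04).

B: Does each bond have a halfway mark?

A: It does: C2-C7 is half changed at 28% of the stretch of the path in which the bonds change, and C2-N8 is half changed at 70% of that stretch. On the sequence: the blind forecast that C2-C7 would change before C2-N8 along the path has the numbers leaning in its favour: they put C2-C7 ahead, though not by enough on every measure for a firm call.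

B: Is there any pause along the way?

A: On the shape of the path: the forecast that the path would run in one stage holds: the path has a single stage.

B: How high is the top?

A: The calculation gives a 53.6 kcal/mol barrier in electronic energy above the minimum at the reactant end of the path at B3LYP-D3(BJ)/def2-SVP in the gas phase. On the same geometry it also gives a 53.5 kcal/mol barrier in electronic energy above the minimum at the reactant end of the path at ωB97M-V/def2-TZVP//B3LYP-D3(BJ)/def2-SVP in the gas phase.

B: And the guessed height?

A: On that count, the blind forecast of 58.0 kcal/mol for the barrier in electronic energy above the minimum at the reactant end of the path at B3LYP-D3(BJ)/def2-SVP in the gas phase came out 4.4 kcal/mol too high.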